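In `COC(=O)[N:5]=[N+:6]=[N-:2].C[CH:4]=[CH2:3]>>COC(=O)[N:5]1[N:6]=[N:2][C@H:4](C)[CH2:3]1`, N5 carries the ester group, N2 is the bare terminus of the azide, C4 bears the methyl group and C3 is the methylene end of the alkene. The step drawn here, read from left to right, is a 1,3-dipolar cycloaddition of an azide to an alkene. Read from the drawing, the N5-C3 and N2-C4 bonds form, C3-C4 drops to a single bond, N5-N6 drops to a single bond, and N5, N6, N2, C4 and C3 make up a five-membered ring in the product.

From these structures one would expect the azide to bend and the alkene to pyramidalize, at a cost in distortion energy. The forecaster reasoned that the ester group should make the azide the electrophilic partner and lower the barrier somewhat against an alkyl azide. It thought that the methyl group on C4 would help the alkene act as the nucleophilic partner, but it judged that the simple alkene would interact weakly. For the reaction energy, the forecaster reasoned that two new sigma bonds would replace two pi bonds. It expected the azide to give up the stabilisation of its linear cumulated system. A weak nitrogen-nitrogen single bond in the ring should also hold back the energy released.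

How high is the saddle point? Unless the sentence names something else, read every energy as electronic energy at ωB97M-V/def2-TZVP on geometries from B3LYP-D3(BJ)/def2-SVP in the gas phase and every barrier as measured from the separated molecules. The calculation gives a 21.1 kcal/mol barrier at ωB97M-V/def2-TZVP//B3LYP-D3(BJ)/def2-SVP in the gas phase, in electronic energy, above the separated molecules. The blind forecast of 22.0 kcal/mol for the barrier in electronic energy above the separated molecules at ωB97M-V/def2-TZVP//B3LYP-D3(BJ)/def2-SVP in the gas phase proved 0.9 kcal/mol too high, which counts as a hit.

The count can also start from the complex that the partners form. That zero yields a 24.9 kcal/mol barrier at ωB97M-V/def2-TZVP//B3LYP-D3(BJ)/def2-SVP in the gas phase, in electronic energy, above the complex of the two partners. Counted from the complex of the two partners the barrier in electronic energy at B3LYP-D3(BJ)/def2-SVP in the gas phase is 5.5 kcal/mol higher than counted from the separated molecules. One caution: in a basis of this size each partner borrows the other's basis functions once the two are close, which lowers the complex and the transition state by a few kcal/mol against the separated molecules (basis-set superposition).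

Other levels can be applied to the same geometries. With the saddle point and the minima on both sides kept as optimised at B3LYP-D3(BJ)/def2-SVP, the barrier in electronic energy above the separated molecules in the gas phase comes to 13.9 kcal/mol at B3LYP-D3(BJ)/def2-SVP, 12.4 kcal/mol at B3LYP-D3(BJ)/6-31G(d), 18.0 kcal/mol at M06-2X/6-31G(d), 19.7 kcal/mol at ωB97X-D/6-311+G(d,p) and 21.1 kcal/mol at ωB97M-V/def2-TZVP. Each shift is then taken against the level of the geometry itself. Set against B3LYP-D3(BJ)/def2-SVP, B3LYP-D3(BJ)/6-31G(d)//B3LYP-D3(BJ)/def2-SVP lowers the barrier, counted from the separated molecules, by 1.5 kcal/mol; both barriers are in electronic energy in the gas phase. Set against B3LYP-D3(BJ)/def2-SVP, M06-2X/6-31G(d)//B3LYP-D3(BJ)/def2-SVP raises the barrier, counted from the separated molecules, by 4.1 kcal/mol; both barriers are in electronic energy in the gas phase. Set against B3LYP-D3(BJ)/def2-SVP, ωB97X-D/6-311+G(d,p)//B3LYP-D3(BJ)/def2-SVP raises the barrier, counted from the separated molecules, by 5.8 kcal/mol; both barriers are in electronic energy in the gas phase.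

A last comparison remains. The barrier, counted from the separated molecules, moves by 0.4 kcal/mol on the way from the gas phase into a conductor-like polarizable continuum model of toluene, at B3LYP-D3(BJ)/def2-SVP, in electronic energy: the two values count as about the same. The barrier, counted from the separated molecules, falls by 1.2 kcal/mol on the way from the gas phase into the SMD (solvation model based on density) continuum model of toluene, at B3LYP-D3(BJ)/def2-SVP, in electronic energy. The barrier, counted from the separated molecules, moves by 0.6 kcal/mol on the way from the gas phase into a conductor-like polarizable continuum model of acetonitrile, at B3LYP-D3(BJ)/def2-SVP, in electronic energy: the two values count as about the same. The barrier, counted from the separated molecules, moves by 0.9 kcal/mol on the way from the gas phase into the SMD (solvation model based on density) continuum model of acetonitrile, at B3LYP-D3(BJ)/def2-SVP, in electronic energy: the two values count as about the same.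

The path ends in the ring product. The step has a -27.0 kcal/mol reaction energy at ωB97M-V/def2-TZVP//B3LYP-D3(BJ)/def2-SVP in the gas phase, in electronic energy, between the minima at the two ends of the path. It also has a -23.8 kcal/mol reaction energy at B3LYP-D3(BJ)/def2-SVP in the gas phase, in electronic energy, between the minima at the two ends of the path. The two sides show a -32.2 kcal/mol reaction energy at ωB97M-V/def2-TZVP//B3LYP-D3(BJ)/def2-SVP in the gas phase, in electronic energy, between the separate, relaxed molecules of the two sides. The blind forecast of -21.0 kcal/mol for the reaction energy in electronic energy between the separate, relaxed molecules of the two sides at ωB97M-V/def2-TZVP//B3LYP-D3(BJ)/def2-SVP in the gas phase proved 11.2 kcal/mol too high.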